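Let us put the reactant on the board, `N[C:1](=[CH2:2])/[CH:7]=[O+:6]\[O-:5]`, and read what sits where. C1 carries the amino group and is doubly bonded to the methylene end C2. The same C1 is singly bonded to C7, which bears one hydrogen and is doubly bonded to O6. O6 holds the formal positive charge and is bonded to O5, the terminal oxygen with the formal negative charge. So we have a chain that runs C2, C1, C7, O6, O5, with the amino group hanging on C1.

Now the product, `N[C:1]12[O:5][O:6][CH:7]1[CH2:2]2`. Here C1 is bonded to O5 and C2 is bonded to C7. C1-O5 forms, and with it a ring of four atoms appears in the drawing: C1, O5, O6, C7. C2-C7 forms as well, and that gives a ring of three atoms: C1, C2, C7. The two rings share the bond between C1 and C7. In the same step C2-C1 drops to a single bond and C7-O6 drops to a single bond, and the formal charges on the two oxygens are gone. The amino group stays on C1, which is now a carbon with four single bonds.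

What do we want to know? Where does the saddle point lie along the stretch in which these bonds change? How does each of the two new bonds progress along that stretch? How high is the climb? Does the path stop anywhere between the two ends?

We need our conventions before any number goes on the board: by bond order is meant the Wiberg bond order in the IAO basis, by charge the IAO charge; and the level is B3LYP-D3(BJ)/def2-SVP in the gas phase and the energies are given in electronic energy, unless something else is named; a barrier is counted from the minimum at the reactant end of the path.

We begin at the reactant end and look at the two pairs of atoms that are to be joined, O5 with C1 and C2 with C7. In the calculation, at 2% of the stretch of the path in which the bonds change the electronic energy at B3LYP-D3(BJ)/def2-SVP in the gas phase is 22.9 kcal/mol above the minimum at the reactant end of the path, with C1-O5 at 2.37 Å (bond order 0.04), C2-C7 at 2.20 Å (0.12).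

Next we ask for the place of the saddle point. Along the computed path the transition state comes at 45% of the stretch of the path in which the bonds change, and judged by how far the bond changes have come, the transition state is central. The reacting atoms there form a ring of five atoms.

Then the two new bonds, each taken by itself. For the carbon-carbon contact, C2-C7 reaches half of its change at 43% of the stretch of the path in which the bonds change. For the carbon-oxygen contact, C1-O5 reaches half of its change at 55% of that stretch.

We move on past the top and look again at the same two distances and their bond orders, now on the product side. There at 74% of the stretch of the path in which the bonds change the electronic energy at B3LYP-D3(BJ)/def2-SVP in the gas phase is 29.9 kcal/mol above the minimum at the reactant end of the path, with C1-O5 at 1.81 Å (bond order 0.61), C2-C7 at 1.71 Å (0.82).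

Is there a resting place anywhere on the way? The path runs in one stage.

That leaves the height of the climb itself. The path's own top corresponds to a barrier in electronic energy above the minimum at the reactant end of the path at B3LYP-D3(BJ)/def2-SVP in the gas phase that comes to 43.6 kcal/mol. Single points on the same geometries yield a barrier in electronic energy above the minimum at the reactant end of the path at ωB97M-V/def2-TZVP//B3LYP-D3(BJ)/def2-SVP in the gas phase that comes to 37.6 kcal/mol.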